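`COCc1ccccc1[C:2]1=[CH:5][C:8](=[O:9])[C:7](=[O:4])[O:3]1`

The ring of the reactant has five atoms: C2, C5, C8, C7 and O3. C2 carries an aryl group with a methoxymethyl group in the ortho position, and a double bond joins C2 to C5. C8 and C7 are neighbouring carbonyl carbons that bear O9 and O4, and C7 is also bonded to the ring oxygen O3. The step as drawn is `COCc1ccccc1[C:2]1=[CH:5][C:8](=[O:9])[C:7](=[O:4])[O:3]1>>COCc1ccccc1[C:2]([CH:5]=[C:8]=[O:9])=[O:3].[C-:7]#[O+:4]`. The step drawn here, read from left to right, is a loss of carbon monoxide from a furan-2,3-dione to an alpha-oxoketene. Two bonds break, O3-C7 and C7-C8, and C7 departs with O4 as carbon monoxide. On the remaining chain, O3-C2 rises to a double bond, C8-C5 rises to a double bond, and C5-C2 drops to a single bond; in the departing carbon monoxide, C7-O4 rises to a triple bond.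

The forecaster reasoned that the bond between the two carbonyl carbons was the weaker one. Stretching C7-C8 should let C8 begin to take on ketene character with O9. O3 should stay bonded to C7 at that stage. O3-C7 would then break as O3 turned its lone pairs toward C2. C7-C8 was therefore expected to change before O3-C7. Both changes should belong to one event with no intermediate. The forecaster reasoned that loss of a stable diatomic molecule should make the reaction easy, so the transition state should lie central on the path. For the barrier the forecaster guessed a single figure from the structures alone.

What follows is electronic energy at B3LYP-D3(BJ)/def2-SVP in the gas phase wherever nothing else is named, with each barrier counted from the minimum at the reactant end of the path. Bond orders are Wiberg bond orders in the IAO basis. The bonds to watch are the two at C7: 1% into the stretch of the path in which the bonds change, the electronic energy at B3LYP-D3(BJ)/def2-SVP in the gas phase stands at 5.2 kcal/mol above the minimum at the reactant end of the path; O3-C7 is 1.46 Å long (bond order 0.89), C7-C8 is 1.63 Å long (0.83).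

Where does the transition state lie? The transition state lies at 48% of the stretch of the path in which the bonds change. Around C7, 48% into the stretch of the path in which the bonds change, the electronic energy at B3LYP-D3(BJ)/def2-SVP in the gas phase stands at 28.2 kcal/mol above the minimum at the reactant end of the path; O3-C7 is 2.06 Å long (bond order 0.25), C7-C8 is 2.08 Å long (0.36). The blind forecast that the transition state would be central does not hold: the two breaking bonds have made 67% of their change in bond order at the transition state, on average: by that measure (under 40% early, over 60% late) it is late; where it lies on the way, in per cent of the stretch, is another measure.

Do the two bonds change together or one after the other? The blind forecast that C7-C8 would change before O3-C7 along the path does not hold: along the path C7-C8 lags behind O3-C7. O3-C7 is half changed at 26% of the stretch of the path in which the bonds change, and C7-C8 is half changed at 42% of that stretch. On the shape of the path, the blind forecast that the path would run in one stage holds: the path runs in one stage.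

How high is the barrier? The calculation gives a barrier of 27.9 kcal/mol in electronic energy above the minimum at the reactant end of the path at ωB97M-V/def2-TZVP//B3LYP-D3(BJ)/def2-SVP in the gas phase, beside a barrier of 28.2 kcal/mol in electronic energy above the minimum at the reactant end of the path at B3LYP-D3(BJ)/def2-SVP in the gas phase. The blind forecast of 30.0 kcal/mol for the barrier in electronic energy above the minimum at the reactant end of the path at B3LYP-D3(BJ)/def2-SVP in the gas phase lies 1.8 kcal/mol over the calculated value and counts as a hit.

At 48% of the stretch of the path in which the bonds change the path is not yet at its end: the energy there lies 10.5 kcal/mol above the minimum at the product end of the path. The step as a whole has a reaction energy in electronic energy between the minima at the two ends of the path at B3LYP-D3(BJ)/def2-SVP in the gas phase that comes to 17.7 kcal/mol.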